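Start at the reactant end of the path, before any bond has started to change, with the whole step as drawn: `c1ccc([C:9]#[N+:4][CH2-:5])cc1.C1COC([C:7]#[CH:1])O1>>c1ccc([C:9]2=[N:4][CH2:5][CH:1]=[C:7]2C2OCCO2)cc1`. As drawn, from left to right, this step is a 1,3-dipolar cycloaddition of a nitrile ylide to an alkyne.

The nitrile ylide is `c1ccc([C:9]#[N+:4][CH2-:5])cc1`. Its reacting part is a chain of three atoms: C9, N4 and C5. C9 carries a phenyl ring and is joined to N4 by a triple bond. N4 has the formal positive charge and bears no group beyond its two chain neighbours. C5 is a methylene end with two hydrogens and the formal negative charge.

The alkyne is `C1COC([C:7]#[CH:1])O1`. Its two reacting atoms are C7 and C1, joined by the triple bond. C1 is the terminal carbon and carries one hydrogen. C7 carries a cyclic acetal group. That group is a saturated five-membered ring of three carbons and two oxygens. The ring carbon attached to the alkyne is bonded to both oxygens and has one hydrogen. This acetal carbon stands between C7 and the two oxygens.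

Now the changes, read from the drawing. Two bonds form: C9-C7 forms at one end of the chain, and C5-C1 forms at the other. The phenyl-bearing carbon meets the acetal-bearing carbon, and the methylene end meets the terminal carbon. C7-C1 drops from a triple to a double bond. The carbon-nitrogen triple bond of the ylide appears as a double bond in the product. No bond breaks, as drawn.

The product is `c1ccc([C:9]2=[N:4][CH2:5][CH:1]=[C:7]2C2OCCO2)cc1`. It has a new five-membered ring of one nitrogen and four carbons, beside the phenyl ring and the acetal ring, both of which come through unchanged. Going round the new ring from the phenyl-bearing carbon, C9 is the imine carbon, N4 the imine nitrogen, C5 a methylene group with its two hydrogens, C1 an alkene carbon with its one hydrogen, and C7 the second alkene carbon, which carries the acetal ring. The phenyl ring on C9 and the acetal ring on C7 end up on neighbouring ring atoms. The formal charges on N4 and C5 are gone, and the product is a neutral molecule.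

Counted from the complex of the two partners, the energies are electronic, at B3LYP-D3(BJ)/def2-SVP in the gas phase; how far a bond has come is measured by the share made of its change in Wiberg bond order from end to end of the path. The step has a barrier of 6.3 kcal/mol and a reaction energy of -90.9 kcal/mol. The saddle point has C9-C7 at 2.47 Å (bond order 0.19) and C5-C1 at 2.48 Å (bond order 0.21). There the two forming bonds have come 19% of their way on the mean; in its class, 207 steps computed alike, the median is 19% and eight of ten lie between 16% and 20%: this step lies at that median. Up to a reaction energy of -86.8 kcal/mol, their median, these steps make up the more downhill half, with saddle points at a median of 18%; the other half at 19%: within a point of each other: in this class the two halves do not part; this step is of the more downhill half. Its class beside two others computed alike, in the order of their median reaction energies; each gives that median and the median of how far the bonds have come at the saddle points: this step's own class, 207 steps: -86.8 kcal/mol, 19%; 61 steps of the kind a 1,3-dipolar cycloaddition of a diazo compound to a nitrile: -9.4 kcal/mol, 33%; 276 steps of the kind a retro-hetero-Diels-Alder loss of sulfur dioxide from a sultine to a diene: +7.3 kcal/mol, 55%. Eight of ten or more of the steps of this step's class keep within 3 points of its median; allow for as much on a next step of the class.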